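Start with me at the reactant end, where the two molecules are still whole. One is the aryl azide `Fc1ccc([N:4]=[N+:6]=[N-:3])cc1`. Its three nitrogens stand in a row: N4 carries the fluorophenyl ring, N6 is the middle atom with the formal positive charge, and N3 is the terminal atom with the formal negative charge. The other is the allyl methyl ether `COC[CH:2]=[CH2:5]`. Its double bond joins C2, which bears the methoxymethyl group, to the methylene end C5.

Now look at the product, `COC[C@@H:2]1[N:4](c2ccc(F)cc2)[N:6]=[N:3][CH2:5]1`. What has to happen? Two bonds form: N4-C2 is a new bond, and N3-C5 is a new bond as well. C2-C5 drops to a single bond, and so does N4-N6. The outcome is a ring made of N4, N6, N3, C5 and C2, and in the transition state the reacting atoms form a ring of five atoms too.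

That leaves you with questions which the drawing alone leaves open. How high is the barrier? Where on the path does the transition state lie? How many stages does the path have?

Two conventions, then we walk. For the energies, unless something else is named, an energy here is an electronic energy at B3LYP-D3(BJ)/def2-SVP in the gas phase, and a barrier is counted from the complex of the two partners. For the bonding, charges are IAO charges and bond orders are Wiberg bond orders in the IAO basis.

Take a point near the start of the stretch and look at the two nitrogen-carbon gaps. In the calculation, 3% into the stretch of the path in which the bonds change, the electronic energy at B3LYP-D3(BJ)/def2-SVP in the gas phase stands at 8.6 kcal/mol above the complex of the two partners; N4-C2 is 2.55 Å long (bond order 0.05), N3-C5 is 2.62 Å long (0.06).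

How many stages are there on the way from here? The computed answer is that the path runs in one stage.

Where is the top? Along this path the transition state comes at 45% of the stretch of the path in which the bonds change. Is that an early or a late saddle point? Here judged by how far the bond changes have come, the transition state is early.

And how high is it? The climb along the path we are following comes out as a barrier in electronic energy above the complex of the two partners at B3LYP-D3(BJ)/def2-SVP in the gas phase that comes to 17.6 kcal/mol. On the same geometry, the second method yields a barrier in electronic energy above the complex of the two partners at ωB97M-V/def2-TZVP//B3LYP-D3(BJ)/def2-SVP in the gas phase that comes to 22.6 kcal/mol.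

You may ask where each of the new bonds reaches its midpoint. For the bond at the substituted carbon, N4-C2 is half changed at 60% of the stretch of the path in which the bonds change. For the bond at the methylene end, N3-C5 is half changed at 52% of that stretch.

Now step over to the product side of the top. Look again at the same two contacts, their lengths and their bond orders, and read the energy beside them. The optimised path shows that 76% into the stretch of the path in which the bonds change, the electronic energy at B3LYP-D3(BJ)/def2-SVP in the gas phase stands at 5.5 kcal/mol above the complex of the two partners; N4-C2 is 1.91 Å long (bond order 0.66), N3-C5 is 1.69 Å long (0.83).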